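Right, the structures. I take the first molecule, `c1ccc([N-:1][N+:4]#[CH:7])cc1`, and read it atom by atom. A phenyl ring sits on N1. N1 carries the negative charge. N4 stands next to it and carries the positive charge. C7 is the end of the chain: it bears one hydrogen and is joined to N4 by a triple bond. Now the other molecule, `CS[C:2]#[CH:6]`. C2 bears the methylthio group, through sulfur. C6 bears one hydrogen. A triple bond joins C2 and C6. The step as drawn is `c1ccc([N-:1][N+:4]#[CH:7])cc1.CS[C:2]#[CH:6]>>CS[c:2]1[cH:7][n:4][n:1](-c2ccccc2)[cH:6]1`.

The step drawn here, read from left to right, is a 1,3-dipolar cycloaddition of a nitrile imine to an alkyne.

Two bonds form, C7-C2 and N1-C6. I read the ring in `CS[c:2]1[cH:7][n:4][n:1](-c2ccccc2)[cH:6]1`: five atoms, N1, N4, C7, C2 and C6. In that ring C2 and C6 are neighbours, and so are N1 and N4. The phenyl ring stays on N1 and the methylthio group stays on C2. So C6, with its hydrogen, ends up bonded to the nitrogen that carries the phenyl ring. C7 ends up bonded to the carbon with the methylthio group. That settles what connects to what. The drawing leaves open the energy along the way and the place of the transition state.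

I need my yardsticks now. Unless the sentence names something else, read every energy as electronic energy at B3LYP-D3(BJ)/def2-SVP in the gas phase and every barrier as measured from the complex of the two partners. For the bonds, the bond orders are of Wiberg's kind, in the IAO basis.

I start at the reactant end and watch C7 with C2, and N1 with C6. At 3% of the stretch of the path in which the bonds change, the electronic energy at B3LYP-D3(BJ)/def2-SVP in the gas phase is 7.5 kcal/mol above the complex of the two partners, with C7-C2 at 2.64 Å (bond order 0.07), N1-C6 at 2.57 Å (0.07).

Where does the transition state lie? The transition state comes at 22% of the stretch of the path in which the bonds change. How high is the barrier there? The calculation gives a 10.3 kcal/mol barrier at B3LYP-D3(BJ)/def2-SVP in the gas phase, in electronic energy, above the complex of the two partners. Beside it stands an 11.9 kcal/mol barrier at ωB97M-V/def2-TZVP//B3LYP-D3(BJ)/def2-SVP in the gas phase, in electronic energy, above the complex of the two partners. How far have the two forming bonds come by then? The two forming bonds have made 16% of their change in bond order at the transition state, on average: by that measure (under 40% early, over 60% late) it is early; where it lies on the way, in per cent of the stretch, is another measure.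

The path runs in one stage.

I now read C7-C2 and N1-C6 once more, on the product side of the transition state. At 73% of the stretch of the path in which the bonds change, the electronic energy at B3LYP-D3(BJ)/def2-SVP in the gas phase is 42.0 kcal/mol below the complex of the two partners, with C7-C2 at 1.54 Å (bond order 1.05), N1-C6 at 1.89 Å (0.82).

The point at 73% of that stretch is not the path's end: its energy stands 58.6 kcal/mol above the minimum at the product end of the path. The step comes out with a -100.6 kcal/mol reaction energy at B3LYP-D3(BJ)/def2-SVP in the gas phase, in electronic energy, between the minima at the two ends of the path.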